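`c1ccc([C:9]2=[N:8][C@@H:6](c3ccco3)[CH2:7]2)cc1`

A: One bond has to break, C7-C6, and the reaction as drawn is `c1ccc([C:9]2=[N:8][C@@H:6](c3ccco3)[CH2:7]2)cc1>>c1ccc([C:9](/[N:8]=[CH:6]\c2ccco2)=[CH2:7])cc1`.

B: Does any bond form between atoms that start out unconnected?

A: As drawn, none does. C7-C6 breaks and the ring opens. The bonds next to it change too. C9-N8 drops to a single bond. C7-C9 rises to a double bond. N8-C6 rises to a double bond.

B: What sits on those atoms?

A: The reactant has a ring of four atoms, three carbons and one nitrogen. C9 bears the phenyl group, C6 bears the furyl group and one hydrogen, and C7 is a methylene group with two hydrogens.

B: And the other side of the arrow?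

A: An open chain. C7 is now a methylene end on C9, C9 still holds the phenyl group, and C6 still holds the furyl group. C9-N8 stands between the two double bonds. The reactant has a stereocentre at C6, and the product has none.

B: As drawn, from left to right, this step is a four-electron ring opening of a 1-azetine.

A: Then we can walk the path. For the energies, what follows is electronic energy at B3LYP-D3(BJ)/def2-SVP in the gas phase wherever nothing else is named, with each barrier counted from the minimum at the reactant end of the path. For the bonds, the bond orders are of Wiberg's kind, in the IAO basis. Along the path the bonds change in one stage.

B: Where does the transition state lie?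

A: The transition state lies at 40% of the stretch of the path in which the bonds change. Judged by how far the bond changes have come, the transition state is central.

B: How long is C7-C6 at that saddle point, and what is its bond order?

A: At 40% of the stretch of the path in which the bonds change the electronic energy at B3LYP-D3(BJ)/def2-SVP in the gas phase is 34.5 kcal/mol above the minimum at the reactant end of the path, with C7-C6 at 2.17 Å (bond order 0.50).

B: How high is the barrier, then?

A: The climb comes out as a 34.5 kcal/mol barrier in electronic energy above the minimum at the reactant end of the path at B3LYP-D3(BJ)/def2-SVP in the gas phase. Beside it stands a 40.0 kcal/mol barrier in electronic energy above the minimum at the reactant end of the path at ωB97M-V/def2-TZVP//B3LYP-D3(BJ)/def2-SVP in the gas phase.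

B: Where does C7-C6 reach the midpoint of its change?

A: C7-C6 reaches half of its change at 41% of the stretch of the path in which the bonds change.

B: What is left of C7-C6 at the close of the stretch?

A: At 98% of the stretch of the path in which the bonds change the electronic energy at B3LYP-D3(BJ)/def2-SVP in the gas phase is 8.7 kcal/mol above the minimum at the reactant end of the path, with C7-C6 at 2.71 Å (bond order 0.07). At 98% of that stretch the path is not yet at its end: the energy there lies 14.4 kcal/mol above the minimum at the product end of the path. The step has a reaction energy in electronic energy between the minima at the two ends of the path at B3LYP-D3(BJ)/def2-SVP in the gas phase that comes to -5.7 kcal/mol.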